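Look at the groups around the reacting atoms in this drawing: `C1(/C(N(C(=S)N1[C:3]([O:5][C:4]([CH3:1])(C)C)=[O:7])CC)=O)=C/c1cc(ccc1)-c1oc2c(c(c1)=O)cccc2>>c12c(cc(-c3cccc(/C=C4/N(C(=S)N(CC)C4=O)[C:3]([OH:7])=[O:5])c3)oc1cccc2)=O.[C:4](C)(C)=[CH2:1]`. What sits where? C3 is a carbonyl carbon, and it carries O7 as its double-bonded oxygen, O5 as its single-bonded oxygen, and a ring nitrogen. O5 joins C3 to C4, and C4 bears three methyl groups. C1 is one of those methyl carbons, and H1 is one of its hydrogens. The ring nitrogen stands beside a thiocarbonyl group, and the ring also bears an arylidene unit. This is a loss of isobutene from a tert-butyl carbamate.

Which bonds have to change? O7-H1 forms, while O5-C4 and C1-H1 break. In the drawn structures, C3-O7 turns into a single bond, and C3-O5 and C4-C1 each rise to a double bond.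

What would you expect from the structures alone? The forecaster reasoned that a tertiary C4 could carry much positive charge. It expected O5-C4 to stretch beyond a normal single bond and ahead of the hydrogen transfer. The forecaster pictured H1 closer to C1 than a symmetric transfer would place it. The forecaster argued that the ring would share and withdraw the lone pair of the ring nitrogen. That should make the departing unit a better leaving group. It expected this pull to lower the barrier moderately against simple tert-butyl esters and carbamates. The forecaster reasoned that the gas phase would give the polarised structure no stabilisation.

Now compare the pictures. In the reactant you find O5-C4 of length 1.48 Å at the path's reactant end and a C1-H1 distance of 1.09 Å at the path's reactant end. And at the transition state? The optimised structure shows 1.44 Å for O7-H1 and 2.34 Å for O5-C4 and 1.24 Å for C1-H1 at the saddle. For the carbon-oxygen bond, the guess of 2.40 Å for O5-C4 came out 0.06 Å too long. The guess of 1.28 Å for C1-H1 ended up 0.04 Å too long. In the product, you read an O7-H1 distance of 0.98 Å at the product end of the path.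

GFN2-xTB provided the bond orders, of Wiberg's kind. How far has each bond changed? Among the bonds that form or break, you see an O7-H1 bond order of 0.26 at the saddle point, an O5-C4 bond order of 0.10 and a C1-H1 bond order of 0.55. Beside them stand a C3-O7 bond order of 1.39, a C3-O5 bond order of 1.58 and a C4-C1 bond order of 1.39.

How high does the barrier lie, then? The source of both energies and geometries is OrbMol v2, which is a neural network potential. The potential approximates ωB97M-V in def2-TZVPD. Each electronic energy carries a correction from a small network trained on like steps at the potential's target DFT level. Barriers count from the reactant-side minimum, in gas-phase electronic energy. For this step the calculation arrives at an activation barrier of 39.7 kcal/mol. The blind forecast of 34.0 kcal/mol for the barrier lay 5.7 kcal/mol too low. And the energy of the products? Here you have a 15.0 kcal/mol reaction energy from one end of the path to the other, where the products remain together as one complex. The barrier belongs to one initial conformer. The electronic energies include no zero-point energy, and a hydrogen moves in this step.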